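Cyano member: `C[N+:2]([B-:7](F)(F)[CH2:4][C:6](C#N)=[CH2:1])=[CH2:3]>>C[N:2]([B:7](F)F)[CH2:3][CH2:1][C:6](C#N)=[CH2:4]`. Pentafluorophenyl member: `C[N+:2]([B-:7](F)(F)[CH2:4][C:6](c1c(F)c(F)c(F)c(F)c1F)=[CH2:1])=[CH2:3]>>C[N:2]([B:7](F)F)[CH2:3][CH2:1][C:6](c1c(F)c(F)c(F)c(F)c1F)=[CH2:4]`.

The two reactions drawn here belong to one class: read from left to right, each is a transfer of the allyl group from boron to the imine carbon within the adduct of an allylborane with an imine, over a ring of six, giving an aminoborane.

Same in the cyano member and the pentafluorophenyl member: the whole reacting frame and its labels. N2 carries a methyl group, is double-bonded to the methylene carbon C3 and is bonded to B7, so the drawing puts a formal plus charge on N2 and a formal minus charge on B7. B7 holds two fluorines and the allyl group, attached through the methylene carbon C4. C4 is bonded to C6, and C6 is double-bonded to the terminal methylene carbon C1.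

Bond changes, for both members: C1-C3 forms and C4-B7 breaks. C1-C6 drops to a single bond, C6-C4 rises to a double bond, and N2-C3 drops to a single bond.

The one changed group sits on C6: a cyano group in the cyano member, a pentafluorophenyl ring in the pentafluorophenyl member. C6 belongs to neither the bond that forms nor the bond that breaks, but it is directly bonded to both C1 and C4, so the group stands next to the atoms that gain and lose a bond.

Products: N2 keeps its methyl group and stays bonded to B7, which keeps its two fluorines and has lost the carbon. C3 now links N2 to C1, C1 links on to C6, and C6 carries the varied group and a double bond to C4, now the terminal methylene carbon. The drawn products have no formal charges.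

The two barriers have the same kind of zero: the reactant at its lowest located minimum; no lower barrier is named where the two lie within 1.0 kcal/mol; the barriers are given at B3LYP-D3(BJ)/def2-SVP, in the gas phase, all of them; both kinds of energy are computed on one set of geometries, optimised at B3LYP-D3(BJ)/def2-SVP, with the harmonic frequencies from there; to get the zero-point-corrected energy, the harmonic vibrations' zero-point energy is added to the electronic energy.

In electronic energy, the cyano member has a barrier of 10.4 kcal/mol and the pentafluorophenyl member one of 7.1 kcal/mol: the two lie 3.3 kcal/mol apart, and the pentafluorophenyl member has the lower barrier.

In the zero-point-corrected energy the barrier is 10.5 kcal/mol for the cyano member and 7.4 kcal/mol for the pentafluorophenyl member; between the two lies a gap of 3.1 kcal/mol, the pentafluorophenyl member being the lower.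

The barriers move by +0.1 kcal/mol for the cyano member and by +0.3 kcal/mol for the pentafluorophenyl member between electronic energy and the zero-point-corrected energy; with its sign, as the pentafluorophenyl member's barrier less the cyano member's, the gap reads -3.3 kcal/mol and then -3.1 kcal/mol: a move of 0.2 kcal/mol.

Taking the counted pairs of the class together, 101 pairs of 97 reactions, a single barrier moves by a median of 0.3 kcal/mol, the gap of a pair by a median of 0.1 kcal/mol, signs left aside; eight of ten gaps stay within 0.2 kcal/mol; where the gap is called in electronic energy, in 71 pairs, the order holds in the zero-point-corrected energy in 69, turns in none and is too close to call in 2; this pair is one of those counted.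

For a further pair of this class, the gap in electronic energy carries over to the zero-point-corrected energy as it is, within 0.2 kcal/mol in eight cases of ten; against a gap's 0.1 kcal/mol, a barrier's own median move is 0.3 kcal/mol: twice as much or more; these numbers are on the change of the kind of energy alone, not on how true the harmonic treatment is.

For this pair the gap's move is 0.2 kcal/mol: within the 0.2 kcal/mol that covers eight cases of ten; the pair's order holds: the pentafluorophenyl member has the lower barrier in electronic energy and in the zero-point-corrected energy.

How often such an estimate holds was counted on some computed cases of the class; for further cases it may hold less often.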